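Let us start with what the forecaster could see, and what it could not. It had the drawn structures, the list of bonds that change, the level and the medium. It had no energy, no length and no bond order from the calculation. We put the same drawing on the board: `C[C:8](C#N)=[C:1](N)N.[N:9]#[N:5]>>C[C:8]1(C#N)[N:5]=[N:9][C:1]1(N)N`. To fix the names, partner A is `C[C:8](C#N)=[C:1](N)N`, which bears C1 and C8, and partner B is `[N:9]#[N:5]`, which bears N5 and N9. C1 carries two amino groups. C8 carries a methyl group and a cyano group. As drawn, two bonds form, C1-N9 and C8-N5, and they close a ring of four atoms in the product, made of two carbons and two nitrogens.

Now the forecaster's line of thought. The forecaster reasoned that the lone pairs of the two amino groups would push electron density from the C1 end onto C8. It expected C8 to be the nucleophilic carbon, and it expected C1 to be the carbon that takes up positive charge. The forecaster thought that dinitrogen would be a poor partner in either sense. It expected the first contact to run from C8 to N5, with the closure between C1 and N9 expected afterwards. At the saddle point it therefore expected C8-N5 to be the shorter of the two contacts and C1-N9 to be still long. The forecaster argued that an inert dinitrogen and a small ring should make the product costly, so that the transition state should lie late. For the barrier it guessed a value that should stand above those of ordinary cycloadditions.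

We turn to the calculation, and we begin with geometry. How many stages does the path have? On that question, the path runs in one stage. At the saddle point the reacting atoms form a ring of four atoms. The next thing to ask about is the closure at the carbon with the two amino groups. The optimised structure has C1-N9 measuring 1.90 Å at the transition state, and the product end for scale shows C1-N9 measuring 1.52 Å at the product end of the path. The blind forecast of 2.25 Å for C1-N9 at the transition state is 0.35 Å longer than the calculated value. Then the contact at the carbon with the cyano group. There we find C8-N5 measuring 1.90 Å. For this second contact, the forecast of 1.85 Å for C8-N5 is 0.05 Å shorter than the calculated value and counts as a hit.

Lengths are one measure, and bond orders are another. A word on definitions: the charges are IAO charges and the bond orders are of Wiberg's kind, in the IAO basis. In these terms the bond order of C8-N5 at the transition state, 0.59, is larger than that of C1-N9, 0.44. The two bonds that were already there in the partners appear as C1-C8 with a bond order of 0.93 at the transition state and N9-N5 with a bond order of 2.25. How far along are the forming bonds? We write down that C1-N9 has covered 49% of the way to its product bond order, and that C8-N5 has covered 62% of the way to its product bond order. Across the pair, on average the two forming bonds stand at 55% of their change in bond order. As to where the saddle point lies on the path, the blind forecast that the transition state would be late does not hold: the transition state is central.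

Now we need energies, and a convention goes on the board beforehand: what follows is electronic energy at B3LYP-D3(BJ)/def2-SVP in the gas phase wherever nothing else is named, with each barrier counted from the complex of the two partners. We look at what it costs to bend each molecule into shape. Here the electronic distortion energy of partner A at B3LYP-D3(BJ)/def2-SVP in the gas phase, 35.4 kcal/mol, is larger than that of partner B, 9.3 kcal/mol. Between the bent fragments the calculation has an electronic interaction energy of 39.7 kcal/mol between the two distorted partners at the transition state at B3LYP-D3(BJ)/def2-SVP in the gas phase. From end to end of the path we note a 68.3 kcal/mol reaction energy in electronic energy between the minima at the two ends of the path at B3LYP-D3(BJ)/def2-SVP in the gas phase. What remains is the height of the saddle point itself. The computed climb is a barrier in electronic energy above the complex of the two partners at B3LYP-D3(BJ)/def2-SVP in the gas phase that comes to 87.3 kcal/mol. The blind forecast of 52.0 kcal/mol for the barrier in electronic energy above the complex of the two partners at B3LYP-D3(BJ)/def2-SVP in the gas phase lies 35.3 kcal/mol under the calculated value.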